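The chain to be closed is `C/[CH:7]=[C:1](O)/[N:8]=[C:5](\N)O`. C7 bears a methyl group and one hydrogen and is doubly bonded to C1. C1 carries a hydroxyl group and is singly bonded to N8. N8 is doubly bonded to C5, and C5 carries an amino group and a hydroxyl group. The four labelled atoms therefore make a chain with C7 at one end and C5 at the other.

The product is `C[CH:7]1[C:1](O)=[N:8][C:5]1(N)O`. Here the two chain ends are joined, so C5-C7 forms and a ring of four atoms closes. In the drawn structures C1-C7 drops to a single bond, C1-N8 rises to a double bond, and C5-N8 drops to a single bond. C5 ends up with four single bonds, still holding its amino and hydroxyl groups; C7 keeps its methyl group and its hydrogen.

Three things are open. How high is the barrier? Where on the path does the transition state lie? How far has the new bond come at the points that surround it?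

Two conventions are needed to follow the path. For the energies, barriers are counted from the minimum at the reactant end of the path; unless something else is named they are given in electronic energy, in the gas phase, at B3LYP-D3(BJ)/def2-SVP. For the bonds, by bond order is meant the Wiberg bond order in the IAO basis.

The place to look in the molecule is the gap between the two chain ends, C5 and C7. The calculation finds that 26% into the stretch of the path in which the bonds change, the electronic energy at B3LYP-D3(BJ)/def2-SVP in the gas phase stands at 44.3 kcal/mol above the minimum at the reactant end of the path; C5-C7 is 2.23 Å long (bond order 0.32).

Where does the top come? According to the calculation, the transition state lies at 34% of the stretch of the path in which the bonds change. As for its character, judged by how far the bond changes have come, the transition state is central.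

How high is it there? The calculation gives a barrier of 45.0 kcal/mol in electronic energy above the minimum at the reactant end of the path at B3LYP-D3(BJ)/def2-SVP in the gas phase. On the same geometries the second level gives a barrier of 43.3 kcal/mol in electronic energy above the minimum at the reactant end of the path at ωB97M-V/def2-TZVP//B3LYP-D3(BJ)/def2-SVP in the gas phase.

At which place does the new bond reach its midpoint? By the calculated bond orders, C5-C7 is half changed at 38% of the stretch of the path in which the bonds change.

Does the path pause anywhere between the two ends? In the calculation, the path has a single stage.

What remains is the product side of the path, where the ring of four atoms is drawing shut. The quantities to read are again the distance between C5 and C7, the bond order, and the energy that goes with them. The calculation finds that 76% into the stretch of the path in which the bonds change, the electronic energy at B3LYP-D3(BJ)/def2-SVP in the gas phase stands at 34.0 kcal/mol above the minimum at the reactant end of the path; C5-C7 is 1.79 Å long (bond order 0.80).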